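`CC(=O)[N-:3][N+:2](C)=[CH2:4].N#C[CH:9]=[CH2:7]`

The bonds to be made are C4-C9 and N3-C7, while C4-N2 and C9-C7 each drop to a single bond, in the reaction `CC(=O)[N-:3][N+:2](C)=[CH2:4].N#C[CH:9]=[CH2:7]>>CC(=O)[N:3]1[N:2](C)[CH2:4][C@@H:9](C#N)[CH2:7]1`. The step drawn here, read from left to right, is a 1,3-dipolar cycloaddition of an azomethine imine to an alkene. The dipole is a chain of three atoms: N3, N2 and C4. N3 carries the formal negative charge and an acetyl group, attached through its carbonyl carbon. N2, the middle atom, carries the formal positive charge and a methyl group, and a single bond joins it to N3. C4 is a methylene end with two hydrogens, joined to N2 by a double bond. The other molecule is acrylonitrile, where C9 bears the cyano group and one hydrogen, and C7 is a methylene end with two hydrogens. The product holds a new ring of five members, N3, N2, C4, C9 and C7. Both nitrogens in it are neutral: N3 bears the acetyl group, N2 and C7, and N2 bears the methyl group, N3 and C4. C9 is now a stereocentre, bearing the cyano group, one hydrogen, C4 and C7. In this class two molecules meet at the saddle point; level, geometries and harmonic frequencies: B3LYP-D3(BJ)/def2-SVP; ideal gases, 298.15 K, 1 atm each; barriers count from the separated molecules. The path computed for this step runs through the exo saddle point, though the endo one is lower in energy. Three terms lead from the electronic barrier to the free energy of activation: zero-point energy, thermal enthalpy, and minus the temperature times the entropy, each as a change. The electronic barrier of this step, 2.1 kcal/mol, becomes 16.6 kcal/mol in free energy: the correction amounts to +14.5 kcal/mol. The entropy term alone comes to +13.5 kcal/mol: at the saddle point two molecules move as one unit, and free motion has turned into vibration. 101 steps of the class are counted: their median correction is +14.6 kcal/mol, and four of five run from +13.8 kcal/mol to +15.4 kcal/mol; this step's correction lies inside that range. On a further step of the class add 14.6 kcal/mol to the electronic barrier and keep a margin of 0.8 kcal/mol: that held in at least four of five counted steps. On this step the rule predicts 16.7 kcal/mol, the calculation finds 16.6 kcal/mol, 0.1 kcal/mol away, inside the margin.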